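Read from left to right, `CC(=O)[N-:1]/[N+:2](C)=[N:8]/C.c1coc([C:7]#[CH:3])c1>>CC(=O)[N:1]1[N:2](C)[N:8](C)[CH:3]=[C:7]1c1ccco1` joins two molecules into one. In the three-nitrogen chain, N1 carries an acetyl group and a formal negative charge, N2 next to it carries a methyl group and a formal positive charge, and N8 carries another methyl group and is double-bonded to N2. The partner has a triple bond between C3 and C7, with a hydrogen on C3 and a furan ring on C7.

On the right-hand side, N1 is bonded to C7 and N8 to C3. Two bonds form, N8-C3 and N1-C7. N8-N2 drops to a single bond, and C3-C7, drawn triple on the left, is drawn double on the right. As drawn, from left to right, this step is a 1,3-dipolar cycloaddition of an azimine to an alkyne. At the saddle point the reacting atoms form a ring of five atoms.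

The saddle point and the minima on both sides were optimised at B3LYP-D3(BJ)/def2-SVP in gas phase, and every other level here is a single point on those geometries. Energies are given in electronic energy at B3LYP-D3(BJ)/def2-SVP in the gas phase, unless something else is named, and a barrier is counted from the separated molecules.

What does going to another level do to the barrier of this one saddle point, and in which direction? For the first of the other levels, in electronic energy in the gas phase, the change from B3LYP-D3(BJ)/def2-SVP to M06-2X/6-31G(d)//B3LYP-D3(BJ)/def2-SVP raises the barrier, counted from the separated molecules, by 2.4 kcal/mol. With the same functional on another basis set, in electronic energy in the gas phase, the change from B3LYP-D3(BJ)/def2-SVP to M06-2X/def2-TZVP//B3LYP-D3(BJ)/def2-SVP raises the barrier, counted from the separated molecules, by 7.2 kcal/mol. A different functional comes next, and in electronic energy in the gas phase, the change from B3LYP-D3(BJ)/def2-SVP to PBE0-D3(BJ)/def2-TZVP//B3LYP-D3(BJ)/def2-SVP raises the barrier, counted from the separated molecules, by 3.8 kcal/mol. For the remaining functional, in electronic energy in the gas phase, the change from B3LYP-D3(BJ)/def2-SVP to ωB97M-V/def2-TZVP//B3LYP-D3(BJ)/def2-SVP raises the barrier, counted from the separated molecules, by 6.0 kcal/mol.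

How high, then, does the barrier stand at each level? In the calculation, with the saddle point and the minima on both sides kept as optimised at B3LYP-D3(BJ)/def2-SVP, the barrier in electronic energy above the separated molecules in the gas phase comes to 4.9 kcal/mol at B3LYP-D3(BJ)/def2-SVP, 7.3 kcal/mol at M06-2X/6-31G(d), 12.1 kcal/mol at M06-2X/def2-TZVP, 3.9 kcal/mol at PBE0-D3(BJ)/def2-SVP, 8.6 kcal/mol at PBE0-D3(BJ)/def2-TZVP and 10.9 kcal/mol at ωB97M-V/def2-TZVP.

What energy separates the two sides of the reaction at these levels? The calculation arrives at a reaction energy in electronic energy between the separate, relaxed molecules of the two sides at B3LYP-D3(BJ)/def2-SVP in the gas phase that comes to -67.3 kcal/mol. Next stands a reaction energy in electronic energy between the separate, relaxed molecules of the two sides at M06-2X/6-31G(d)//B3LYP-D3(BJ)/def2-SVP in the gas phase that comes to -70.3 kcal/mol. With the other basis set there is a reaction energy in electronic energy between the separate, relaxed molecules of the two sides at M06-2X/def2-TZVP//B3LYP-D3(BJ)/def2-SVP in the gas phase that comes to -62.3 kcal/mol. The following functional brings a reaction energy in electronic energy between the separate, relaxed molecules of the two sides at PBE0-D3(BJ)/def2-SVP//B3LYP-D3(BJ)/def2-SVP in the gas phase that comes to -75.7 kcal/mol. On its other basis set, the computed result is a reaction energy in electronic energy between the separate, relaxed molecules of the two sides at PBE0-D3(BJ)/def2-TZVP//B3LYP-D3(BJ)/def2-SVP in the gas phase that comes to -66.2 kcal/mol. For the remaining functional there is a reaction energy in electronic energy between the separate, relaxed molecules of the two sides at ωB97M-V/def2-TZVP//B3LYP-D3(BJ)/def2-SVP in the gas phase that comes to -65.0 kcal/mol.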